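`CC(C)[N+:5](=[CH2:7])[CH-:1]/[CH:3]=[C:2](/C)[CH3:9]`

The bonds to settle here are H9-C7, which has to be made, and H9-C9, which has to be broken, in the reaction `CC(C)[N+:5](=[CH2:7])[CH-:1]/[CH:3]=[C:2](/C)[CH3:9]>>CC(C)[N:5]([CH3:7])/[CH:1]=[CH:3]\[C:2](C)=[CH2:9]`. Reading the left side as a synthetic chemist does, N5 carries the isopropyl group and a formal plus charge, and it is double-bonded to the methylene carbon C7. Its other neighbour, C1, carries a formal minus charge and is joined through C3 to C2. That carbon holds a methyl group and C9, a second methyl carbon with H9 on it. On the right side the former H9 sits on C7, so that carbon is now a methyl group on a neutral nitrogen.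

The chain has to rearrange its bonds in the same step. N5-C7 drops to a single bond. C3-C1 rises to a double bond. C2-C3 drops to a single bond, and C9-C2 rises to a double bond.

As drawn, from left to right, this step is a [1,6] shift of hydrogen from a methyl group, cis to the dipole on the far carbon of the vinyl group, to the methylene end of a vinyl azomethine ylide, giving an N-methyl-1-aminodiene.

Anyone planning work around this step has two plain questions. How high is the pass that H9 has to cross on its way from C9 to C7? And how much does that figure change when the same structures go to another level of theory? The saddle point and the minima on both sides were optimised at B3LYP-D3(BJ)/def2-SVP, and each other level is a single point on those geometries. The setting, unless another is named: electronic energy, B3LYP-D3(BJ)/def2-SVP, the gas phase, with a barrier measured from the reactant at its lowest located minimum.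

The shifts come before the barriers themselves. Start with the level whose name carries the same functional on another basis set: going from B3LYP-D3(BJ)/def2-SVP to B3LYP/6-31G(d)//B3LYP-D3(BJ)/def2-SVP, in electronic energy in the gas phase, raises the barrier, counted from the reactant at its lowest located minimum, by 2.2 kcal/mol (this shift includes the effect of dropping the dispersion correction). Next comes a different functional on the basis set of the geometry's own level, and going from B3LYP-D3(BJ)/def2-SVP to PBE0-D3(BJ)/def2-SVP//B3LYP-D3(BJ)/def2-SVP, in electronic energy in the gas phase, lowers the barrier, counted from the reactant at its lowest located minimum, by 1.8 kcal/mol. The remaining level brings a further functional on that basis set, and going from B3LYP-D3(BJ)/def2-SVP to ωB97X-D/def2-SVP//B3LYP-D3(BJ)/def2-SVP, in electronic energy in the gas phase, moves the barrier, counted from the reactant at its lowest located minimum, by 0.9 kcal/mol: the two values count as about the same.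

Now the barriers themselves, in the same order of levels, with the geometry's own level at the head. On the geometries optimised at B3LYP-D3(BJ)/def2-SVP, the saddle point's and those of the minima on both sides, the barrier in electronic energy above the reactant at its lowest located minimum in the gas phase comes to 7.0 kcal/mol at B3LYP-D3(BJ)/def2-SVP, 9.2 kcal/mol at B3LYP/6-31G(d), 5.2 kcal/mol at PBE0-D3(BJ)/def2-SVP and 6.1 kcal/mol at ωB97X-D/def2-SVP.

The right side of the reaction is the product `C=C(C)/C=C\N(C)C(C)C`. How does it stand against the reactant `C=[N+]([CH-]C=C(C)C)C(C)C`? The calculation assigns the step a reaction energy of -18.1 kcal/mol between the reactant and the product, each at its lowest located minimum, in electronic energy at B3LYP-D3(BJ)/def2-SVP in the gas phase. Beside that stands a reaction energy of -17.9 kcal/mol between the reactant and the product, each at its lowest located minimum, in electronic energy at B3LYP/6-31G(d)//B3LYP-D3(BJ)/def2-SVP in the gas phase. Next comes a reaction energy of -18.5 kcal/mol between the reactant and the product, each at its lowest located minimum, in electronic energy at PBE0-D3(BJ)/def2-SVP//B3LYP-D3(BJ)/def2-SVP in the gas phase. The set closes with a reaction energy of -22.3 kcal/mol between the reactant and the product, each at its lowest located minimum, in electronic energy at ωB97X-D/def2-SVP//B3LYP-D3(BJ)/def2-SVP in the gas phase.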